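I start from the drawn step: `C/[N:3]=[C:8](\O)C[CH2:5][C:9]#N>>C[N:3]([C:9]#N)[C:8]1(O)C[CH2:5]1`. The forecaster pictured a cyano group moving from carbon to nitrogen while a three-membered ring closed.

I read the atoms for myself. In the reactant, C9 is the carbon of the cyano group, and it sits on C5. C5 is a methylene, joined through one more methylene to C8. C8 carries the hydroxyl group and a double bond to N3. N3 carries the methyl group. In the product, C9 sits on N3. C5-C8 is a new bond, and it closes a three-membered ring of C5, C8 and the unlabelled methylene. C5-C9 is lost. C8-N3 drops to a single bond. Two bonds form and one breaks. Four atoms carry the change: N3, C8, C5 and C9.

The forecaster pictured one cyclic exchange over those four atoms. It reasoned that such a four-centre exchange would have no favourable orbital topology. It thought the triple bond of the cyano group could help only in part. The forecaster concluded that the barrier would stay high, well above what polar additions cost. The forecaster expected a late transition state with the new ring largely formed. The breaking bond C5-C9 should be substantially stretched by then. N3-C9 should be shorter than that breaking bond but still well beyond its final length.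

Now the calculation. I take the lengths one bond at a time, and I begin with the bond that leaves. The optimised structures have C5-C9 at 1.46 Å at the reactant end of the path and C5-C9 at 2.24 Å at the transition state. The forecast of 2.15 Å for C5-C9 was 0.09 Å too short, which counts as a hit.

On to the bond that carries the cyano group to nitrogen. The product side has N3-C9 at 1.34 Å at the product end of the path, and the saddle point has N3-C9 at 1.38 Å at the transition state. For that distance, the forecast of 1.95 Å for N3-C9 was 0.57 Å too long.

One bond remains, the one that closes the ring. It comes with C5-C8 at 2.15 Å and C5-C8 at 1.50 Å at the product end of the path.

Next I check the saddle point itself. It has a single imaginary frequency of 526i cm-1. I want to know which bond carries that motion. C5-C9 makes up 82% of the stretching of the three forming and breaking bonds in the imaginary mode. C5-C8 makes up 13% of the stretching of the three forming and breaking bonds in the imaginary mode, and N3-C9 makes up 5% of the stretching of the three forming and breaking bonds in the imaginary mode. The path has a single stage.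

Now I can ask how high this climb goes. What follows is electronic energy at M06-2X/def2-TZVP on geometries from B3LYP-D3(BJ)/def2-SVP in the gas phase wherever nothing else is named, with each barrier counted from the minimum at the reactant end of the path. For the overall step I note a reaction energy of 22.2 kcal/mol in electronic energy between the minima at the two ends of the path at M06-2X/def2-TZVP//B3LYP-D3(BJ)/def2-SVP in the gas phase. Then the saddle point. The climb comes out as a barrier of 93.1 kcal/mol in electronic energy above the minimum at the reactant end of the path at M06-2X/def2-TZVP//B3LYP-D3(BJ)/def2-SVP in the gas phase. The blind forecast of 55.0 kcal/mol for the barrier in electronic energy above the minimum at the reactant end of the path at M06-2X/def2-TZVP//B3LYP-D3(BJ)/def2-SVP in the gas phase was 38.1 kcal/mol too low.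

The last question is how far each bond has come at the saddle point. By bond order is meant the Wiberg bond order in the IAO basis, by charge the IAO charge, at B3LYP-D3(BJ)/def2-SVP. I read a C5-C8 bond order of 0.33 at the transition state, an N3-C9 bond order of 1.06 and a C5-C9 bond order of 0.28. The drawn double bond C8-N3 stands at a C8-N3 bond order of 1.20.

I look at two of the reacting atoms as well. The reactant has -0.27 e on C5 at the reactant end of the path and -0.34 e on N3. The saddle point has -0.44 e on C5 at the transition state and -0.15 e on N3.

Now I put the bond orders on a common scale. N3-C9 has made 89% of its change in bond order. C5-C9 has made 73% of its change in bond order. C5-C8 has made 35% of its change in bond order. The new ring is thus less fully formed than the forecaster expected. At the transition state, C5-C9 is less advanced than N3-C9, and at the transition state, C5-C9 is further along than C5-C8. The step carries a synchronicity of 0.76 at the transition state. On average the three forming and breaking bonds stand at 66% of their change in bond order at the transition state. The blind forecast that the transition state would be late holds: the transition state is late.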